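`CCC1(CC)C[C:10]([C:1](=[O:3])[O-:9])([N+:7](=[O:5])[O-:2])C1`

One bond has to break, C1-C10, and none has to be made, in the step drawn as `CCC1(CC)C[C:10]([C:1](=[O:3])[O-:9])([N+:7](=[O:5])[O-:2])C1>>CCC1(CC)C[C:10](=[N+:7]([O-:5])[O-:2])C1.[C:1](=[O:3])=[O:9]`. The step drawn here, read from left to right, is a loss of carbon dioxide from a nitroacetate anion.

Check that drawing before believing it. The drawn ring has four members, and one of its carbons carries two ethyl groups. The ethyl groups and the other ring carbons are drawn alike on both sides. On the left, C10 is a ring carbon with four neighbours: two ring carbons, the carboxylate carbon C1 and the nitro nitrogen N7. On the right, C10 has three neighbours, and `[O:3]=[C:1]=[O:9]` stands apart. C1 keeps O3 and O9 on both sides, and N7 keeps O5 and O2. As drawn, O9-C1 rises to a double bond, C10-N7 rises to a double bond, and N7-O5 drops to a single bond. Count the charges too: the left side has O9 and O2 negative and N7 positive; the right side has O5 and O2 negative and N7 positive, with no charge on the carbon dioxide. Each side comes to one negative charge.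

A drawing gives two ends and nothing of the way between. For that way, the level is B3LYP-D3(BJ)/ma-def2-SVP (with p functions on hydrogen) in a conductor-like polarizable continuum model of water, the energies are given in electronic energy and a barrier is counted from the minimum at the reactant end of the path, unless something else is named; the geometries were optimised in that medium too. The bond orders are of Wiberg's kind, in the IAO basis.

Take C1-C10, the bond that has to go: where along the way is it half changed? C1-C10 is half changed at 48% of the stretch of the path in which the bonds change. How long is C1-C10 around there, and how much energy has the stretching cost? 50% into the stretch of the path in which the bonds change, the electronic energy at B3LYP-D3(BJ)/ma-def2-SVP (with p functions on hydrogen) in a conductor-like polarizable continuum model of water stands at 13.4 kcal/mol above the minimum at the reactant end of the path; C1-C10 is 2.09 Å long (bond order 0.41).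

Where does the transition state lie? The transition state lies at 72% of the stretch of the path in which the bonds change. How high is the climb to it? The calculation gives a barrier of 15.6 kcal/mol at B3LYP-D3(BJ)/ma-def2-SVP (with p functions on hydrogen) in a conductor-like polarizable continuum model of water, in electronic energy, above the minimum at the reactant end of the path. Beside it stands a barrier of 19.8 kcal/mol at ωB97M-V/def2-TZVP//B3LYP-D3(BJ)/ma-def2-SVP (with p functions on hydrogen) in a conductor-like polarizable continuum model of water, in electronic energy, above the minimum at the reactant end of the path. And how far has C1-C10 moved in bond order at the transition state? At the transition state the breaking bond stands at 78% of its change in bond order; under 40% counts as early and over 60% as late, so it is late; the per cent of the stretch measures something else, the place on the way. The path runs in one stage.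

Then how much of C1-C10 remains, further along? 97% into the stretch of the path in which the bonds change, the electronic energy at B3LYP-D3(BJ)/ma-def2-SVP (with p functions on hydrogen) in a conductor-like polarizable continuum model of water stands at 14.0 kcal/mol above the minimum at the reactant end of the path; C1-C10 is 2.59 Å long (bond order 0.06). At 97% of that stretch the path is not yet at its end: the energy there lies 2.4 kcal/mol above the minimum at the product end of the path. The calculation finds an 11.6 kcal/mol reaction energy at B3LYP-D3(BJ)/ma-def2-SVP (with p functions on hydrogen) in a conductor-like polarizable continuum model of water, in electronic energy, between the minima at the two ends of the path.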